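A: The first reaction runs `C[C@@H]1[O:6][CH2:7][CH2:4]1>>CC([O+:6]=[CH-:7])[CH3:4]`, and the second reaction runs `C[c:5]1o[c:10](N)[n:11][cH:1]1>>C[C@:5]12O[C@@:10]1(N)[N:11]=[CH:1]2`.

B: Take the first reaction, and begin with O6 and the ring it stands in.

A: What goes in is a methyl-substituted oxetane. The ring has four members, three carbons and one oxygen. One ring carbon bears the methyl group, carries one hydrogen and is drawn as a stereocentre. The other two ring carbons are methylene groups. O6 is bonded to the methyl-bearing carbon and to C7. C4 is bonded to C7 and to the methyl-bearing carbon. H7 is one of the two hydrogens on C7.

B: Count the hydrogens for me, with C4 and C7 apart.

A: There are eight, all on carbon: three on the methyl group, one on the methyl-bearing ring carbon, two on C4 and two on C7.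

B: Now the bonds around C7.

A: Two bonds break and one forms. C7-H7 breaks and C4-H7 forms: H7 moves from one methylene carbon to its neighbour. C4-C7 breaks in the same step, and that opens the ring. C7-O6 rises to a double bond. The bond from O6 to the methyl-bearing carbon stays, and so does the bond from C4 to that carbon.

B: Read me the product from the side of C4.

A: C4 begins with two hydrogens and two carbons as neighbours. It ends with three hydrogens and one carbon, and that is a methyl group. The carbon that held the original methyl group now holds two methyl groups and its hydrogen, and O6 links it onward to C7. What stands on O6 is an isopropyl group, which was nowhere in the reactant. The stereo mark of the reactant is absent from the product, where that carbon bears two identical methyl groups.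

B: The charges on O6 and C7 catch the eye.

A: The product is drawn with a formal plus charge on O6 and a formal minus charge on C7. C7 begins with bonds to O6, C4 and two hydrogens, and it ends with a double bond to O6 and one hydrogen. Every atom of the reactant is in the product, and the eight hydrogens are all there, seven on the isopropyl group and one on C7. A cyclic ether has become an open chain. Each barrier is counted from the minimum at the reactant end of the path; all stand at ωB97M-V/def2-TZVP on geometries from B3LYP-D3(BJ)/def2-SVP in the gas phase. Zero-point and thermal terms come from a frequency calculation at B3LYP-D3(BJ)/def2-SVP, at 298.15 K. From electronic energy to free energy, the first reaction's barrier in kcal/mol reads 86.1 (electronic energy), 81.8 (zero-point energy added), 81.8 (enthalpy), 82.1 (free energy, harmonic, 1 atm), 81.9 (free energy, low modes after Grimme, 1 M).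

B: Turn to the second reaction, and to C5 and C10 in its ring.

A: What goes in is an oxazole ring with two groups on it. The ring has five members: three carbons, one oxygen and one nitrogen. A methyl group and an amino group are the two substituents. C5 holds the methyl group. C10 holds the amino group and stands between the ring oxygen and N11. C1 carries the one hydrogen on the ring and links N11 to C5.

B: C5 and C10 are both bonded to the ring oxygen.

A: They also become bonded to each other. C5-C10 forms, and it is the one bond that forms. Nothing breaks as drawn. C5-C1 drops to a single bond, C1-N11 rises to a double bond, and N11-C10 drops to a single bond. Every hydrogen stays on its atom: three on the methyl group, two on the amino nitrogen, one on C1.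

B: Then count the rings around the new bond C5-C10.

A: Two rings stand where one stood. The product holds a three-membered ring of two carbons and one oxygen, and a four-membered ring of three carbons and one nitrogen. The new bond belongs to both rings. C5 now has four single bonds, to the methyl carbon, the oxygen, C1 and C10. C10 has four single bonds too, to the amino nitrogen, the oxygen, N11 and C5. Both are drawn as stereocentres in the product. C1-N11 is the one double bond there. From electronic energy to free energy, the second reaction's barrier in kcal/mol reads 86.6 (electronic energy), 83.8 (zero-point energy added), 83.9 (enthalpy), 83.6 (free energy, harmonic, 1 atm), 83.7 (free energy, low modes after Grimme, 1 M).

B: Each left side is one molecule with a methyl group on a ring, and each right side is one molecule.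

A: Moving the standard state from 1 atm to 1 M leaves both free-energy barriers as they are: in each reaction one species goes in and one saddle point comes out. What is left of the last step once the standard state is set aside, -0.2 in the first reaction and +0.1 kcal/mol in the second, is the low modes' treatment after Grimme.

B: Set the two drawings beside each other, group by group, starting from the ring oxygen.

A: Both reactants hold an oxygen in a ring, and in both the methyl group sits on a ring carbon bonded to that oxygen. From there the drawings part. The oxetane has five heavy atoms, four carbons and one oxygen. The oxazole ring with its two groups has seven: four carbons, one oxygen and two nitrogens. The oxetane ends with its ring open and a formal charge pair on its oxygen and carbon. The oxazole ring ends as two rings sharing a bond, with formal charges on neither side of the arrow.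

B: The amino group on C10 stands in one drawing alone.

A: Counting the bonds at the named atoms of both drawings, in the first reaction a hydrogen is among the atoms whose bonds form or break, in the second reaction none is; both start from one molecule and end as one; the two are paired because their electronic barriers lie within 5.0 kcal/mol, their heavy atoms within three, they share no molecule and are not of one class. The two barriers, within 1.0 kcal/mol of each other in electronic energy, lie 1.8 kcal/mol apart in free energy (low modes after Grimme, 1 M), the second reaction's the higher. Zero-point energy gives -1.5, the step to enthalpy -0.1, the step to free energy +0.6 and the last step -0.3 kcal/mol to the first reaction's barrier less the second's: in sum -1.3 kcal/mol, from -0.5 kcal/mol in electronic energy to -1.8 kcal/mol in free energy (low modes after Grimme, 1 M); a plus raises the first reaction's barrier against the second's. No other step moves the gap as far as zero-point energy does; in 74 of every 100 pairs of this kind (a hydrogen at the changing bonds in one reaction alone; both from one molecule to one) drawn as this one is, computed alike, in which one step leads at all, the same step leads; what zero-point energy gives, the step to free energy takes back in part. Adding zero-point energy moves the first reaction's barrier by -4.3 and the second reaction's by -2.8 kcal/mol: the first reaction's step is the lower by 1.5 kcal/mol.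

B: The bond C7-H7 that breaks starts on C7, the ring carbon between O6 and C4 in the oxetane as drawn.

A: Counted in both reactions, above 2,500 cm-1 the first reaction has eight modes in the reactant and seven at the saddle point, the second six and six; in both the first count equals the number of bonds to hydrogen atoms; in the first reaction one bond to hydrogen breaks, C7-H7, and one such mode is missing at the saddle point; in the second reaction none breaks and none is missing. Taking the stretches of the bonds to hydrogen apart from everything else, the modes above 2,500 cm-1 move the first reaction's barrier by -4.6 and the second's by -0.3 kcal/mol: the first reaction's part is the lower by 4.3 kcal/mol; all other modes together move the first's by +0.3 and the second's by -2.5 kcal/mol. For the oxetane that moves a hydrogen from carbon to carbon and the oxazole ring that keeps every hydrogen on its atom, in this pair, as in 79 of 100 of its kind, the lower zero-point step is that of the reaction with a hydrogen among the atoms whose bonds form or break; here every pair of the kind is counted, whichever step leads, and only the two zero-point steps are compared. In the first reaction one stretch of a bond to hydrogen, a mode above 2,500 cm-1, is there in the reactant and not at the saddle point: that of the bond that breaks; its zero-point energy comes off the barrier; the modes above 2,500 cm-1 put 4.3 kcal/mol between the two zero-point steps, and all other modes together take back 2.8 kcal/mol of it.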